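Which bonds have to be made and broken in `O=[C:1]=[CH:4]/[CH:3]=[CH:8]\[CH:2]=[CH:5]\C1CCC1>>O=[C:1]1[CH:4]=[CH:3][CH:8]=[CH:2][C@H:5]1C1CCC1`, and what does the calculation say about the barrier of this step?

As drawn, from left to right, this step is a six-electron ring closure of a dienylketene to a cyclohexa-2,4-dienone. The one bond to be made is C1-C5, and no bond breaks. The reactant is an open chain of six carbons, read in the order C1, C4, C3, C8, C2, C5. C1 is the ketene carbon: it bears the oxygen, carries no hydrogen and is double-bonded to C4. C3 and C8 share a double bond, and so do C2 and C5. C5, at the far end of the chain, carries one hydrogen and the cyclobutyl group. C1-C4 drops to a single bond. C3-C8 drops to a single bond, and C2-C5 drops to a single bond. C4-C3 rises to a double bond, and C8-C2 rises to a double bond. The product has a six-membered carbon ring. In it, C1 is a ketone carbon, and C5 is a stereocentre, drawn as one configuration and bonded to C1, C2, its hydrogen and the cyclobutyl group.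

The structures are the gas-phase ones throughout, and a solvent model is laid on them in single-point calculations; the level is B3LYP-D3(BJ)/def2-SVP throughout, and the kind of energy is electronic; as its zero a barrier has the minimum at the reactant end of the path. In the gas phase this step's barrier is 6.0 kcal/mol; in a conductor-like polarizable continuum model of acetonitrile it is 5.7 kcal/mol; the shift with the change of medium is -0.3 kcal/mol. Looking at all 67 counted steps of this class, the barrier shifts by a median of -0.4 kcal/mol, in eight of ten steps by -0.5 kcal/mol to -0.1 kcal/mol; this step, itself counted, lies within that span. Should a further step of the class come up, take 0.4 kcal/mol off the value in the gas phase, and the result estimates that step's barrier in the conductor-like model of acetonitrile, in most cases within 0.3 kcal/mol, the farthest that the span runs from its median; no error of a continuum model is in that margin, only the spread of the shift; with 0.3 kcal/mol of margin on 0.4 kcal/mol, eight cases of ten share the sign of the shift, while its size runs from -0.5 kcal/mol to -0.1 kcal/mol. This step's barrier by the rule is 6.0 kcal/mol less 0.4 kcal/mol, which is 5.6 kcal/mol, beside 5.7 kcal/mol computed in the conductor-like model of acetonitrile; the two lie 0.1 kcal/mol apart, inside the margin; had nothing been taken off, 0.3 kcal/mol would lie between the two.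

How often such an estimate holds was counted on some computed cases of the class; for further cases it may hold less often.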